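Two new carbon-carbon bonds have to be made in `[CH2:8]=[NH+:6][CH2-:3].FC(F)C[C:9]#[CH:7]>>FC(F)C[C:9]1=[CH:7][CH2:8][NH:6][CH2:3]1`: C8-C7 forms between one end of the charged molecule and the alkyne carbon that bears hydrogen, and C3-C9 forms between its opposite end and the alkyne carbon that bears the chain. No bond breaks outright: C8-N6 drops to a single bond, and C7-C9 goes from triple to double. The charged molecule is a short open chain of three heavy atoms, C8, N6 and C3. C8 is a methylene carbon double-bonded to N6, N6 carries one hydrogen and a formal positive charge, and C3 is a methylene carbon with a formal negative charge. The partner is an alkyne: C7 bears one hydrogen, and C9 bears a difluoroethyl chain attached through its methylene carbon. The new ring in the product has five atoms, one of them nitrogen. N6 and C3 now carry no formal charge, and N6 is a neutral amine nitrogen that keeps its hydrogen.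

39 reactions that we have computed ourselves make up a card (a summary in numbers, counted over reactions of one class) of this reaction's class: each is, as drawn, a 1,3-dipolar cycloaddition of an azomethine ylide to an alkyne; these reactions all pair an azomethine ylide with a terminal alkyne; of each the card counts the path that bonds the substituted carbon of the alkyne to an unsubstituted carbon end of the dipole; their size: 7 to 11 non-hydrogen atoms in all. The level is ωB97M-V/def2-TZVP//B3LYP-D3(BJ)/def2-SVP in the gas phase, the energies are electronic, and a barrier counts from the separated molecules. The card's median barrier is -0.1 kcal/mol, and eight of ten of its barriers lie between -2.4 kcal/mol and 1.9 kcal/mol; a minus sign means a saddle point that lies below the separated molecules. Tried on its own members, each left out in turn, the median of the others misses the calculated barrier by 1.7 kcal/mol on the mean; 69% of these estimates lie within two kcal/mol. Without this reaction in the count the card's median, its estimate, is -0.2 kcal/mol. The calculation on this reaction itself puts the barrier at 0.4 kcal/mol. Held against the range that eight in ten of the card's barriers fill, this barrier lies inside it. Estimate and calculation lie 0.6 kcal/mol apart, the estimate too low; on the mean the card errs by 1.7 kcal/mol, so this miss is the smaller. For the two forming bonds the card keeps two counts: one of the shorter and one of the longer in each reaction; at the saddle point, for one forming bond eight of ten of the card's reactions have 2.39 Å to 2.53 Å (C8-C7, set beside the card's shorter ones; the two are equally long here), the card estimates 2.51 Å, and the calculation gives 2.52 Å; for the other forming bond eight of ten of the card's reactions have 2.51 Å to 2.66 Å (C3-C9, set beside the card's longer ones), the card estimates 2.55 Å, and the calculation gives 2.52 Å.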